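What could the forecaster see, and what not? It saw the two drawn structures, the list of bonds that change, the level and the medium. It saw no number. I put myself in the same seat and read the drawing.

The reactant is `[H]/[N:4]=[N:2]\C=[C:7](\N)[CH3:1]`. The product is `[NH2+]=[C:7]=C[N:2]([NH-:4])[CH3:1]`. The whole step is `[H]/[N:4]=[N:2]\C=[C:7](\N)[CH3:1]>>[NH2+]=[C:7]=C[N:2]([NH-:4])[CH3:1]`. I note what is drawn. In the reactant the methyl carbon C1 is bonded to C7. C7 also bears an amino group. N2 is doubly bonded to N4, and N4 bears a hydrogen. In the product C1 is bonded to N2. So C1-N2 forms. And C1-C7 breaks. N2-N4 drops to a single bond as drawn, and the bond from C7 to the amino nitrogen rises to a double bond. The product is drawn with a negative formal charge on N4 and a positive one on the nitrogen attached to C7. The reacting atoms at the transition state form a ring of four atoms. Good. That is all the drawing tells me.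

Now the forecast. The forecaster reasoned that a methyl group should migrate reluctantly, since it has no pi system to relay the bonding. It pictured C1 held between C7 and N2 in a bridged arrangement that it thought poorly matched, both geometrically and electronically. The forecaster thought the amino group might loosen the bond to C1 a little, and it thought the lone pair on N2 could begin to accept C1. It judged that neither effect would offset the cost of the bridge. The forecaster argued that charge separation without any solvent should put the product above the reactant, and it expected this to pull the transition state toward the product. From that it expected a very high barrier and a late transition state. It guessed a forming bond already fairly short and a breaking bond stretched past its normal length.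

I turn to the calculation, geometry before anything else. The saddle point shows 2.07 Å for C1-N2 and 2.31 Å for C1-C7 at the transition state. For what follows, by bond order is meant the Wiberg bond order in the IAO basis, by charge the IAO charge, at B3LYP-D3(BJ)/def2-SVP on the data set's geometries. The calculation gives C1-N2 with a bond order of 0.40 at the transition state and C1-C7 with a bond order of 0.42. It also gives N2-N4 with a bond order of 1.71. On how far each has come: C1-N2 stands at 42% of its change in bond order, and C1-C7 stands at 60% of its change in bond order. On the two as a pair: the two forming and breaking bonds have made 51% of their change in bond order on average.

Now I need energies. The convention: unless something else is named, an energy here is an electronic energy at B3LYP-D3/TZVP in the gas phase, and a barrier is counted from the reactant as the data set optimised it on its own. The energies are the RGD1 data set's own, at B3LYP-D3/TZVP; the set assigned the saddle point to this reaction with a trained classifier and reports no path followed from it at a DFT level; bond orders and charges are ours, at B3LYP-D3(BJ)/def2-SVP on the data set's geometries. The calculation gives a barrier of 88.4 kcal/mol in electronic energy at B3LYP-D3/TZVP in the gas phase (above the reactant as the data set optimised it on its own). For the two sides it gives a reaction energy of 47.5 kcal/mol in electronic energy at B3LYP-D3/TZVP in the gas phase (between the molecules of the two sides, each as the data set optimised it on its own). For the way back it gives a 40.9 kcal/mol reverse barrier in electronic energy at B3LYP-D3/TZVP in the gas phase (above the product as the data set optimised it on its own).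

I go through the guesses one by one. On the height: the blind forecast of 66.0 kcal/mol for the barrier in electronic energy at B3LYP-D3/TZVP in the gas phase (above the reactant as the data set optimised it on its own) came out 22.4 kcal/mol too low. On where the saddle point stands: the blind forecast that the transition state would be late does not hold: the transition state is central. On the forming bond: the blind forecast of 2.02 Å for C1-N2 at the transition state came out 0.05 Å too short, which counts as a hit. On the breaking bond: the forecast of 2.20 Å for C1-C7 came out 0.11 Å too short, which counts as a hit.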